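`OC1O[CH:7](O)[C:9]1(O)[OH:3]>>OC(O[CH2:7]O)[C:9](O)=[O:3]` is the first reaction, and `C[C:6](=O)[O:12]N[CH:1]=[O:4]>>C[C:6](=O)[O:4][CH:1]1N[O:12]1` is the second reaction.

The first reaction takes in `OC1O[CH:7](O)[C:9]1(O)[OH:3]`. Reading round its ring gives four atoms: an unlabelled carbon, an oxygen, C7 and C9. Three carbons and one oxygen close the ring, and the oxygen links the unlabelled carbon to C7. The unlabelled carbon bears a hydroxyl group and a hydrogen, and C7 bears the same pair. C9 bears two hydroxyl groups and no hydrogen. Each of the three carbons therefore holds two oxygens. The hydrogens of the drawing sit on the oxygens of the hydroxyl groups and on the two ring carbons that have one of their own.

Four bonds change. O3-H3 breaks and C7-H3 forms: the hydrogen H3 leaves the oxygen on C9 and lands on C7. C7-C9 breaks, which opens the ring. C9-O3 rises to a double bond. The reacting atoms C7, C9, O3 and H3 form a ring of four atoms at the transition state. What comes out is `OC(O[CH2:7]O)[C:9](O)=[O:3]`, an open chain. C9 is the carbon of a carboxylic acid group, bonded to the unlabelled carbon, which keeps its hydroxyl group and its hydrogen. C7 holds two hydrogens and a hydroxyl group, and the former ring oxygen ties it to the chain.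

The level is ωB97M-V/def2-TZVP on geometries from B3LYP-D3(BJ)/def2-SVP in the gas phase throughout; each barrier is counted from the minimum at the reactant end of the path. Zero-point and thermal terms come from a frequency calculation at B3LYP-D3(BJ)/def2-SVP, at 298.15 K. The first reaction's barrier in kcal/mol: electronic energy 68.0; with zero-point energy 64.4; enthalpy 64.1; free energy (harmonic, 1 atm) 64.6; free energy (low modes after Grimme, 1 M) 64.7.

Into the second reaction goes `C[C:6](=O)[O:12]N[CH:1]=[O:4]`, an open chain with no ring anywhere. An acetyl group sits at one end: a methyl group on C6, with C6 double-bonded to an unlabelled oxygen and single-bonded to O12. O12 is bonded to a nitrogen. The nitrogen carries a hydrogen and is bonded to C1. C1 carries a hydrogen and a double bond to O4, and these atoms make up a formyl group at the other end. The hydrogens of the drawing sit on the methyl group, on the nitrogen and on C1.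

Here too four bonds change. C6-O12 breaks and C6-O4 forms: the acetyl group passes from O12 to O4. C1-O12 forms, and a ring of three atoms closes: C1, the nitrogen and O12. C1-O4 drops to a single bond. The reacting atoms C1, O12, C6 and O4 form a ring of four atoms at the transition state. Every hydrogen stays on the atom that bore it at the start. What comes out is `C[C:6](=O)[O:4][CH:1]1N[O:12]1`. Its ring carries on C1 a hydrogen and O4, and O4 carries the acetyl group, so an ester group now hangs on the ring.

The barrier of the second reaction, kind by kind, in kcal/mol: 63.0 (electronic energy), 61.8 (with zero-point energy), 61.3 (enthalpy), 63.2 (free energy, harmonic, 1 atm), 62.7 (free energy, low modes after Grimme, 1 M). A move of the standard state from 1 atm to 1 M changes neither free-energy barrier: one species goes in and one saddle point comes out in each reaction. The low modes' treatment after Grimme moves the first reaction's barrier by about 0.0 and the second's by about -0.5 kcal/mol in the last step, apart from the standard state.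

The two drawings can now be laid next to each other. The first opens a ring of four atoms and the second closes a ring of three. In the first reaction one bond forms and two break; in the second two form and one breaks. Each also has one carbon-oxygen bond that changes its order: single to double in the first reaction, double to single in the second. What travels in the first reaction is a lone hydrogen, and what travels in the second is an acetyl group. The first drawing holds carbon, hydrogen and oxygen alone, and the second holds a nitrogen as well. The first ends in a carboxylic acid group, the second in an ester group.

Side by side, in the first reaction a hydrogen is among the atoms whose bonds form or break, in the second reaction none is; both start from one molecule and end as one; the two are paired because their electronic barriers lie within 5.0 kcal/mol, their heavy atoms within three, they share no molecule and are not of one class. In electronic energy the first reaction's barrier is the higher by 5.0 kcal/mol, in free energy (low modes after Grimme, 1 M) by 2.0 kcal/mol: the gap has shrunk by 3.0 kcal/mol. Zero-point energy gives -2.4, the step to enthalpy +0.2, the step to free energy -1.4 and the last step +0.6 kcal/mol to the first reaction's barrier less the second's; a plus raises the first reaction's barrier against the second's. The largest of the four parts is that of zero-point energy; in 74 of every 100 pairs of this kind (a hydrogen at the changing bonds in one reaction alone; both from one molecule to one) chosen as this one is, computed alike, in which one step leads at all, the same step leads; zero-point energy and the last step pull against each other. Adding zero-point energy moves the first reaction's barrier by -3.6 and the second reaction's by -1.2 kcal/mol: the first reaction's step is the lower.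

The bond O3-H3 sits in a hydroxyl group on the ring carbon C9, beside the ring bond C7-C9.

Before anything changes the first reaction has six bonds to hydrogen as drawn, the second five. The first reaction has six modes above 2,500 cm-1 in the reactant and five at the saddle point; the second has five and five; in both the first count equals the number of bonds to hydrogen atoms; in the first reaction one bond to hydrogen breaks, O3-H3, and one such mode is missing at the saddle point; in the second reaction none breaks and none is missing. The first reaction's zero-point step has -5.5 from the modes above 2,500 cm-1 and +1.9 kcal/mol from all other modes together, the second's 0.0 and -1.2 kcal/mol: the part of the modes above 2,500 cm-1 is the lower in the first reaction. The zero-point step is the lower where a hydrogen is among the atoms whose bonds form or break, as in 79 of 100 pairs of this kind; here every pair of the kind is counted, whichever step leads, and only the two zero-point steps are compared. The modes above 2,500 cm-1 are the stretches of the bonds to hydrogen; in the first reaction the hydrogen whose bond breaks has no such stretch at the saddle point, and that stretch's zero-point energy comes off the barrier; of the gap of 5.5 kcal/mol that the modes above 2,500 cm-1 put between the two zero-point steps, all other modes together close 3.1 kcal/mol again.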